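Let us begin with what is on the board. Here is the furan, `CO[c:7]1o[cH:1][cH:9][cH:3]1`, and here is the aldehyde, `Clc1ccccc1[CH:2]=[O:4]`. In the furan, C7 carries the methoxy group and is bonded to the ring oxygen. C1 is bonded to that same oxygen on its other side and carries only hydrogen. C3 and C9 lie between them, with C3 joined to C7 and C9 joined to C1. In the aldehyde, C2 carries the aryl ring, with its chlorine on the position next to the point of attachment, and O4 is double-bonded to C2.

So we have two furan ends, C1 and C7, and two carbonyl ends, C2 and O4, and there are two ways to join them. The meta pairing looks like this: `CO[c:7]1o[cH:1][cH:9][cH:3]1.Clc1ccccc1[CH:2]=[O:4]>>CO[C@@:7]12O[C@@H:1]([CH:9]=[CH:3]1)[C@H:2](c1ccccc1Cl)[O:4]2`. Here C1-C2 forms and C7-O4 forms. The ortho pairing swaps the partners: `CO[c:7]1o[cH:1][cH:9][cH:3]1.Clc1ccccc1[CH:2]=[O:4]>>CO[C@@:7]12O[C@@H:1]([CH:9]=[CH:3]1)[O:4][C@@H:2]2c1ccccc1Cl`. Here C7-C2 forms and C1-O4 forms. Both pairings redraw the rest of the furan in the same way: C9-C3 rises to a double bond, while C1-C9 and C3-C7 each drop to a single bond. C2-O4 drops to a single bond as well.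

Each pairing also comes in an exo and an endo form, which gives four paths from the same two molecules. The exo meta product is `CO[C@]12C=C[C@H](O1)[C@H](c1ccccc1Cl)O2`, and the endo meta product is `CO[C@@]12C=C[C@@H](O1)[C@H](c1ccccc1Cl)O2`. The exo ortho product is `CO[C@@]12C=C[C@@H](O[C@@H]1c1ccccc1Cl)O2`, and the endo ortho product is `CO[C@@]12C=C[C@@H](O[C@H]1c1ccccc1Cl)O2`.

What would one predict from these drawings alone? The forecaster reasoned that the methoxy group on C7 would push electron density toward C1 at the far end of the furan. The forecaster expected C1 to be the most nucleophilic carbon and the natural partner for C2. O4 would then close onto C7, a carbon that should already be stabilized by the methoxy group and the ring oxygen. The forecaster argued that the ortho pairing would be electronically unsuited. The forecaster expected that both ortho paths would lie above both meta paths. The forecaster judged that a carbonyl partner would offer little reward for the endo arrangement. The forecaster mistakenly thought that the chlorinated aryl ring would meet repulsion from the ring oxygen in that arrangement; it is the exo arrangement that puts the aryl ring on the side of that oxygen. The forecaster expected that exo would lie below endo within each pairing.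

Before any energy goes on the board: what follows is electronic energy at ωB97M-V/def2-TZVP on geometries from B3LYP-D3(BJ)/def2-SVP in the gas phase, with each barrier counted from the separated molecules, wherever nothing else is named. As to the sequence of the four barriers, the blind forecast that the barriers would rise in the order the exo meta path, the endo meta path, the exo ortho path and the endo ortho path does not hold: in rising order of the barrier in electronic energy above the separated molecules at ωB97M-V/def2-TZVP//B3LYP-D3(BJ)/def2-SVP in the gas phase: the endo meta path, 12.2 kcal/mol; the exo meta path, 13.5 kcal/mol; the endo ortho path, 23.2 kcal/mol, and the exo ortho path, 23.8 kcal/mol, about the same.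

Within the meta pairing, the endo meta path is favoured over the exo meta path, of the paths computed, and the barrier in electronic energy above the separated molecules at ωB97M-V/def2-TZVP//B3LYP-D3(BJ)/def2-SVP in the gas phase of the endo meta path lies 1.3 kcal/mol below that of the exo meta path. Setting the two endo paths side by side, the barrier in electronic energy above the separated molecules at ωB97M-V/def2-TZVP//B3LYP-D3(BJ)/def2-SVP in the gas phase of the endo meta path lies 11.0 kcal/mol below that of the endo ortho path.

Now we draw the saddle points themselves, where the reacting atoms form a ring of six atoms in all four cases. Bond orders are Wiberg bond orders in the IAO basis and charges are IAO charges, at B3LYP-D3(BJ)/def2-SVP. For the meta pairing in its exo form, the optimised structure has 1.83 Å for C1-C2 and 2.09 Å for C7-O4 at the transition state of the exo meta path, and at the transition state of the exo meta path, C1-C2 is further along than C7-O4. Its endo partner shows 1.82 Å for C1-C2 and 2.10 Å for C7-O4 at the transition state of the endo meta path, and at the transition state of the endo meta path, C7-O4 is less advanced than C1-C2. Turning to the ortho pairing, the exo form has 2.03 Å for C7-C2 and 1.82 Å for C1-O4 at the transition state of the exo ortho path, and C1-O4 and C7-C2 are about equally far along at the transition state of the exo ortho path. Its endo partner shows 2.02 Å for C7-C2 and 1.85 Å for C1-O4 at the transition state of the endo ortho path, and at the transition state of the endo ortho path, C7-C2 and C1-O4 are about equally far along. The transition state is central in all four paths.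

Let us write the charges next to these atoms. The furan carbons show C1 with a charge of 0.03 e at the transition state of the exo meta path and C7 with a charge of 0.49 e. Across the pairing, the same two carbons show C7 with a charge of 0.35 e at the transition state of the exo ortho path and C1 with a charge of 0.19 e. At the carbonyl carbon, in rising order of the charge on C2 at the transition state: the endo ortho path, 0.07 e, and the exo ortho path, 0.07 e, about the same; the endo meta path, 0.13 e, and the exo meta path, 0.13 e, about the same.

Does the charge on C2 go along with the barrier?

Among the four paths, in every pair that differs in both, the lower barrier in electronic energy above the separated molecules at ωB97M-V/def2-TZVP//B3LYP-D3(BJ)/def2-SVP in the gas phase goes with the more positive charge on C2 at the transition state; in one further pair the barrier differs though that charge does not.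

At the oxygen end, in rising order of the charge on O4 at the transition state: the endo meta path, -0.56 e, and the exo meta path, -0.56 e, about the same; the endo ortho path, -0.45 e, and the exo ortho path, -0.45 e, about the same.

Does the charge on O4 go along with the barrier?

Among the four paths, in every pair that differs in both, the lower barrier in electronic energy above the separated molecules at ωB97M-V/def2-TZVP//B3LYP-D3(BJ)/def2-SVP in the gas phase goes with the more negative charge on O4 at the transition state; in one further pair the barrier differs though that charge does not.

Now the products as relaxed molecules. In rising order of the reaction energy in electronic energy between the separate, relaxed molecules of the two sides at ωB97M-V/def2-TZVP//B3LYP-D3(BJ)/def2-SVP in the gas phase: the endo meta path, -6.5 kcal/mol, and the exo meta path, -6.3 kcal/mol, about the same; the exo ortho path, -0.7 kcal/mol, and the endo ortho path, -0.2 kcal/mol, about the same.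

Does the reaction energy go along with the barrier here?

Among the four paths, in every pair that differs in both, the lower barrier in electronic energy above the separated molecules at ωB97M-V/def2-TZVP//B3LYP-D3(BJ)/def2-SVP in the gas phase goes with the lower reaction energy between the separate, relaxed molecules of the two sides; in one further pair the barrier differs though the reaction energy does not.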